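Start with what sits on the reacting atoms, and read it off this drawing: `FC(F)(F)[C:4]#[N+:7][S-:9].CS[CH:1]=[CH2:5]>>CS[C@@H:1]1[C:4](C(F)(F)F)=[N:7][S:9][CH2:5]1`. In the left-hand partner, C4 carries a trifluoromethyl group and is drawn with a triple bond to N7. N7 has a formal plus charge and S9, at the other end, a formal minus charge. What does that give you? A chain of three atoms, C4, N7 and S9, with a carbon at one terminus and a sulfur at the other. In the second partner, C1 carries a sulfur that bears a methyl group, and C1 is drawn with a double bond to C5. C5 is a methylene end, with nothing on it but its two hydrogens.

Now turn to the right-hand side. Two bonds form, C4-C1 and S9-C5. C1-C5 drops to a single bond. C4-N7 is drawn triple on the left and double on the right. The formal charges on N7 and S9 are gone. The product as drawn holds a five-membered ring. C1 keeps its sulfur with the methyl group and C4 keeps the trifluoromethyl group, so these two groups stand on neighbouring ring atoms.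

The step drawn here, read from left to right, is a 1,3-dipolar cycloaddition of a nitrile sulfide to an alkene.

From here on you need the calculation. For all that comes, the level is B3LYP-D3(BJ)/def2-SVP in the gas phase and the energies are given in electronic energy, unless something else is named; a barrier is counted from the complex of the two partners. Bond orders are Wiberg bond orders in the IAO basis.

Take C4 and C1, then S9 and C5: how far apart do they stand near the start of the stretch? 2% into the stretch of the path in which the bonds change, the electronic energy at B3LYP-D3(BJ)/def2-SVP in the gas phase stands at 4.9 kcal/mol above the complex of the two partners; C4-C1 is 2.63 Å long (bond order 0.06), S9-C5 is 3.05 Å long (0.06).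

Where does the transition state lie? The transition state lies at 35% of the stretch of the path in which the bonds change. Judged by how far the bond changes have come, the transition state is early.

And at that saddle point, how long are C4-C1 and S9-C5? 35% into the stretch of the path in which the bonds change, the electronic energy at B3LYP-D3(BJ)/def2-SVP in the gas phase stands at 9.4 kcal/mol above the complex of the two partners; C4-C1 is 2.24 Å long (bond order 0.28), S9-C5 is 2.78 Å long (0.25).

How high is the climb? The path carries a barrier in electronic energy above the complex of the two partners at B3LYP-D3(BJ)/def2-SVP in the gas phase that comes to 9.4 kcal/mol. Right beside it stands a barrier in electronic energy above the complex of the two partners at ωB97M-V/def2-TZVP//B3LYP-D3(BJ)/def2-SVP in the gas phase that comes to 11.4 kcal/mol. The path has a single stage.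

Now go on to the close of the stretch, with your eye on the same two pairs of atoms. How long are C4-C1 and S9-C5 there? 100% into the stretch of the path in which the bonds change, the electronic energy at B3LYP-D3(BJ)/def2-SVP in the gas phase stands at 33.0 kcal/mol below the complex of the two partners; C4-C1 is 1.55 Å long (bond order 0.97), S9-C5 is 2.13 Å long (0.89). The point at 100% of that stretch is not the path's end: its energy stands 11.4 kcal/mol above the minimum at the product end of the path. The step has a reaction energy of -44.4 kcal/mol in electronic energy between the minima at the two ends of the path at B3LYP-D3(BJ)/def2-SVP in the gas phase. For steps of this kind the more reliable ωB97M-V/def2-TZVP puts the reaction energy about 10 kcal/mol lower than B3LYP-D3(BJ)/def2-SVP does, which would make it about -54 kcal/mol for this step.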